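Look at the reaction as drawn, and at the groups on its reacting atoms: `Cc1ccc(NC(=O)c2cccc(C(F)(F)F)c2)cc1OC1CCN(C(=O)[CH:3]=[CH2:6])CC1.Fc1ccc([C:1]#[N+:4][O-:8])cc1>>Cc1ccc(NC(=O)c2cccc(C(F)(F)F)c2)cc1OC1CCN(C(=O)[C@@H:3]2[CH2:6][C:1](c3ccc(F)cc3)=[N:4][O:8]2)CC1`. C6 is the terminal methylene carbon of the alkene and bears no substituent. Its neighbour C3 carries the amide carbonyl. On the other partner, C1 carries the fluorophenyl ring and is triply bonded to N4. N4 is bonded to O8, and the two bear the formal charges, plus on N4 and minus on O8.

Which bonds have to change? Two bonds form, C6-C1 and C3-O8. C6-C3 turns into a single bond, and C1-N4 drops to a double bond. The product holds a new five-membered ring.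

The drawing shows a cycloaddition of a nitrile oxide to a terminal alkene.

What would you expect from the structures? The forecaster was given the structures, the changing bonds, the method and the questions, but no number. The forecaster reasoned that bare C6 would bond readily to C1. It expected the amide carbonyl on C3 to keep O8 at a distance. The forecaster pictured a transition state with C6-C1 clearly the shorter of the two forming bonds.

And the barrier? The forecaster argued that the amide nitrogen should temper the carbonyl's pull on the alkene. It reasoned that the large substrate should hold its partner through contacts in the gas phase, and that giving up some of them should add to the barrier. Structures and energies were produced by a neural network potential named OrbMol v2. The potential imitates ωB97M-V/def2-TZVPD. Energies and geometries both carry a correction from a small network taught on like steps at the potential's target DFT level.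

Now to the transition state: how long are the two forming bonds? The optimised structure shows C6-C1 measuring 2.14 Å and C3-O8 at 2.28 Å in the transition state. The forecast of 2.22 Å for C6-C1 came out 0.08 Å too long. The forecast of 2.45 Å for C3-O8 lay 0.17 Å too long. For comparison, the computation shows C6-C1 measuring 1.50 Å at the path's end and a C3-O8 distance of 1.45 Å at the product end.

What do the bonds themselves look like at the transition state? Wiberg bond orders and charges are those of GFN2-xTB. The forming bonds show C6-C1 with a bond order of 0.28 at the saddle and C3-O8 with a bond order of 0.18. Beside these stand C6-C3 with a bond order of 1.65, C1-N4 with a bond order of 2.09 and N4-O8 with a bond order of 1.35.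

Now the energy: how high does the barrier lie? Gas-phase electronic energy is meant, measured from the two partners' complex. The climb comes out as a 16.5 kcal/mol barrier. The blind forecast of 16.0 kcal/mol for the barrier turned out 0.5 kcal/mol too low. One arrangement and conformer of the partners was followed, and a lower one may exist.

And what about the product side? The step closes with a -49.1 kcal/mol reaction energy from the first minimum to the last.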